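`C[C:2](=[CH2:7])[C-:1](c1cccc(Cl)c1)[N+:6](C)=[CH2:8]`

What does the group on C1 do to the barrier of this ring closure? I start with the drawings. The 3-chlorophenyl member is `C[C:2](=[CH2:7])[C-:1](c1cccc(Cl)c1)[N+:6](C)=[CH2:8]>>C[C:2]1=[C:1](c2cccc(Cl)c2)[N:6](C)[CH2:8][CH2:7]1`. The dimethoxymethyl member is `COC(OC)[C-:1]([C:2](C)=[CH2:7])[N+:6](C)=[CH2:8]>>COC(OC)[C:1]1=[C:2](C)[CH2:7][CH2:8][N:6]1C`. The two differ in the group on C1 and in nothing else.

I read the bonds. C7 and C8 are the two methylene ends, and C8-C7 forms. The product has a five-membered ring with one nitrogen in it. In the same step C2-C7 drops to a single bond, N6-C8 drops to a single bond, and C1-C2 rises to a double bond. The formal minus on C1 and the formal plus on N6 are both gone in the product.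

Now the place of the change. C1 is no end of the new bond. C1 is joined to C2 and to N6. C2 carries C7, and N6 carries C8. The group therefore sits on an atom next to both atoms that carry the new bond's ends.

Three things are open. How high is each barrier? How far has C8-C7 come at each saddle point? Where does each step end?

I take the barrier, and I need the ground rules for energies. Unless something else is named, an energy here is an electronic energy at ωB97M-V/def2-TZVP on geometries from B3LYP-D3(BJ)/def2-SVP in the gas phase and a barrier is counted from the reactant at its lowest located minimum. In the calculation, from the dimethoxymethyl member to the 3-chlorophenyl member the barrier in electronic energy above the reactant at its lowest located minimum at ωB97M-V/def2-TZVP//B3LYP-D3(BJ)/def2-SVP in the gas phase goes up by 2.8 kcal/mol, from 7.1 kcal/mol to 9.9 kcal/mol.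

Next I look at the two transition states, starting with the one bond that forms. By bond order is meant the Wiberg bond order in the IAO basis, at B3LYP-D3(BJ)/def2-SVP. How long is C8-C7 there, and what share of its change has it made? The two members are about the same in the C8-C7 distance and the share of its change in bond order that C8-C7 has made, all at the transition state. Where do the saddle points stand on the path? Computed for each member, the transition state is early in both members.

Now the far end of the path. The reaction energy in electronic energy between the reactant and the product, each at its lowest located minimum at ωB97M-V/def2-TZVP//B3LYP-D3(BJ)/def2-SVP in the gas phase for the dimethoxymethyl member, -49.6 kcal/mol, and that for the 3-chlorophenyl member, -50.6 kcal/mol, are about the same.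

A second view of the barriers remains. The barrier in electronic energy above the reactant at its lowest located minimum at B3LYP-D3(BJ)/def2-SVP in the gas phase for the 3-chlorophenyl member, 11.1 kcal/mol, is higher than that for the dimethoxymethyl member, 7.5 kcal/mol.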